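`C[C:3]1(C)[CH:6]=[CH:2][C:9](c2cccnc2)=[CH:5][S:8]1`

A: Two methyl groups sit on C3, the saturated ring carbon bonded to S8. A pyridine ring sits on C9, and C9 is bonded to C5, the carbon on the other side of S8. The step as drawn is `C[C:3]1(C)[CH:6]=[CH:2][C:9](c2cccnc2)=[CH:5][S:8]1>>C[C:3](C)=[CH:6]/[CH:2]=[C:9](/c1cccnc1)[CH:5]=[S:8]`

B: Count the ring for me.

A: Six atoms: S8, C3, C6, C2, C9 and C5.

B: And what does the arrow do to that ring?

A: The step drawn here, read from left to right, is a six-electron ring opening of a 2H-thiopyran, in which the bond from sulfur to the saturated ring carbon breaks, to an open-chain thiocarbonyl compound with a cis middle double bond.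

B: Then go through the bonds, reading only from the drawing.

A: S8-C3 breaks. S8-C5 rises to a double bond. C3-C6 rises to a double bond, and C2-C9 rises to a double bond. C6-C2 drops to a single bond, and C9-C5 drops to a single bond. The two methyl groups stay on C3 and the pyridine ring stays on C9. C3 and S8 now stand at the two ends of an open chain.

B: All of that comes from the drawing. How high is the saddle point between those two structures, and how far does that height differ from level to level?

A: The saddle point and the minima on both sides were optimised at B3LYP-D3(BJ)/def2-SVP. Every other level here is a single point on those geometries.

B: Before any number, what do the energies refer to?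

A: Unless something else is named, an energy here is an electronic energy at B3LYP-D3(BJ)/def2-SVP in the gas phase, and a barrier is counted from the reactant at its lowest located minimum.

B: Then the differences before the barriers. What does going to M06-2X/6-31G(d) do to the barrier?

A: With B3LYP-D3(BJ)/def2-SVP as the reference, M06-2X/6-31G(d)//B3LYP-D3(BJ)/def2-SVP gives a barrier, counted from the reactant at its lowest located minimum, that is 6.1 kcal/mol higher, in electronic energy in the gas phase.

B: Next, ωB97X-D/def2-SVP?

A: With B3LYP-D3(BJ)/def2-SVP as the reference, ωB97X-D/def2-SVP//B3LYP-D3(BJ)/def2-SVP gives a barrier, counted from the reactant at its lowest located minimum, that is 6.0 kcal/mol higher, in electronic energy in the gas phase.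

B: And ωB97X-D/6-311+G(d,p), the last of the three?

A: With B3LYP-D3(BJ)/def2-SVP as the reference, ωB97X-D/6-311+G(d,p)//B3LYP-D3(BJ)/def2-SVP gives a barrier, counted from the reactant at its lowest located minimum, that is 5.4 kcal/mol higher, in electronic energy in the gas phase.

B: Now the barriers themselves, in the same order, beginning from the level of the geometries.

A: The calculation starts from a 23.6 kcal/mol barrier above the reactant at its lowest located minimum, in electronic energy at B3LYP-D3(BJ)/def2-SVP in the gas phase. The first single point gives a 29.7 kcal/mol barrier above the reactant at its lowest located minimum, in electronic energy at M06-2X/6-31G(d)//B3LYP-D3(BJ)/def2-SVP in the gas phase. Next comes a 29.6 kcal/mol barrier above the reactant at its lowest located minimum, in electronic energy at ωB97X-D/def2-SVP//B3LYP-D3(BJ)/def2-SVP in the gas phase. The series closes with a 29.0 kcal/mol barrier above the reactant at its lowest located minimum, in electronic energy at ωB97X-D/6-311+G(d,p)//B3LYP-D3(BJ)/def2-SVP in the gas phase.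

B: That covers the saddle point. What about the other end of the step, the open chain with its thiocarbonyl group at S8, set against the ring?

A: Taking the levels in the same order, the optimised structures give a 12.7 kcal/mol reaction energy between the reactant and the product, each at its lowest located minimum, in electronic energy at B3LYP-D3(BJ)/def2-SVP in the gas phase. The first single point on them comes to a 16.9 kcal/mol reaction energy between the reactant and the product, each at its lowest located minimum, in electronic energy at M06-2X/6-31G(d)//B3LYP-D3(BJ)/def2-SVP in the gas phase. The second stands at a 17.0 kcal/mol reaction energy between the reactant and the product, each at its lowest located minimum, in electronic energy at ωB97X-D/def2-SVP//B3LYP-D3(BJ)/def2-SVP in the gas phase. The third gives a 16.0 kcal/mol reaction energy between the reactant and the product, each at its lowest located minimum, in electronic energy at ωB97X-D/6-311+G(d,p)//B3LYP-D3(BJ)/def2-SVP in the gas phase.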